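We begin with the frontier orbitals of the two molecules on the board, and the step they belong to is `CCC(=O)[C:5]#[N+:9][S-:8].N#CC[N:1]=[CH2:2]>>CCC(=O)[C:5]1=[N:9][S:8][N:1](CC#N)[CH2:2]1`. Partner A is `CCC(=O)[C:5]#[N+:9][S-:8]`, which bears C5, S8 and N9, and partner B is `[CH2:2]=[N:1]CC#N`, which bears N1 and C2. For partner A we write down the HOMO of partner A at -6.5 eV at B3LYP-D3(BJ)/def2-SVP and the LUMO of partner A at -2.7 eV at B3LYP-D3(BJ)/def2-SVP. For partner B we write down the HOMO of partner B at -7.7 eV at B3LYP-D3(BJ)/def2-SVP and the LUMO of partner B at -0.9 eV at B3LYP-D3(BJ)/def2-SVP. Which pairing of filled and empty orbital do we look at? The gap from the HOMO of partner B to the LUMO of partner A at B3LYP-D3(BJ)/def2-SVP, 5.0 eV, is smaller than the gap from the HOMO of partner A to the LUMO of partner B at B3LYP-D3(BJ)/def2-SVP, 5.6 eV.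

The step drawn here, read from left to right, is a 1,3-dipolar cycloaddition of a nitrile sulfide to an imine. This way round is one of two ways in which these two partners could add; calculation alone does not settle which way such partners take in an experiment.

Now let us read the structures. Partner A is drawn with a formal positive charge on N9 and a formal negative charge on S8, and C5 carries the carbonyl carbon of an ethyl ketone. In partner B, N1 carries a cyanomethyl group and C2 is a bare methylene end. Two bonds form, C5-C2 and S8-N1. C2-N1 drops to a single bond, and C5-N9 is drawn triple in partner A and double in the product. The product holds a five-membered ring and carries no formal charges. Three questions stay open: how far each new bond has come at the saddle point, which way charge moves between the partners, and what it costs to bend each partner into shape.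

The saddle point carries a single imaginary frequency of 400i cm-1, and the path runs in one stage. The optimised structure has C5-C2 at 2.03 Å and S8-N1 at 2.73 Å at the transition state. At the other end of the path we find C5-C2 at 1.52 Å at the product end of the path and S8-N1 at 1.76 Å. Before we talk about progress, a word on definitions: the bond orders are of Wiberg's kind, in the IAO basis and the charges are IAO charges, at B3LYP-D3(BJ)/def2-SVP. How far has each new bond come? C5-C2 stands at 39% of its change in bond order at the transition state, and S8-N1 stands at 26% of its change in bond order. The two drawn multiple bonds stand at a C5-N9 bond order of 2.04 and a C2-N1 bond order of 1.61. Where on the path does this saddle point lie? This is an early transition state, with a synchronicity of 0.80 at the transition state.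

Which way has charge moved by this point? Partner A has given up 0.07 e of charge at the transition state, and partner B has taken up 0.07 e of charge at the transition state.

Now we turn to energies. The setting, unless another is named: free energy (low modes after Grimme, 1 M), ωB97M-V/def2-TZVP//B3LYP-D3(BJ)/def2-SVP, the gas phase, with a barrier measured from the complex of the two partners. What does the bending cost? The electronic distortion energy of partner A at B3LYP-D3(BJ)/def2-SVP in the gas phase, 17.6 kcal/mol, is larger than that of partner B, 7.7 kcal/mol. Against that bill stands an electronic interaction energy of -21.1 kcal/mol between the two distorted partners at the transition state at B3LYP-D3(BJ)/def2-SVP in the gas phase. How high is the climb? The calculation gives an 18.9 kcal/mol barrier in free energy (low modes after Grimme, 1 M) above the complex of the two partners at ωB97M-V/def2-TZVP//B3LYP-D3(BJ)/def2-SVP in the gas phase. And where does the step end? It closes on the ring `CCC(=O)C1=NSN(CC#N)C1`, with a reaction energy of -31.8 kcal/mol in free energy (low modes after Grimme, 1 M) between the minima at the two ends of the path at ωB97M-V/def2-TZVP//B3LYP-D3(BJ)/def2-SVP in the gas phase.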